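`C/[CH:8]=[CH:12]\[C:9](C)(N)[CH:4]=O>>C[CH:8]([CH:4]=O)/[CH:12]=[C:9](/C)N` is the first reaction and `CC[C@@H]1[C@@H]2[CH2:1][C@@H:3]2[O:2]1>>CC[C@@H]1[C@H]([CH3:1])[C-:3]=[O+:2]1` is the second reaction. Which has the higher barrier, the shift of a formyl group across an allyl unit or the shift of a hydrogen that opens a cyclopropane, and is the gap between the two the same in free energy as in electronic energy?

The reactant of the first reaction, `C/[CH:8]=[CH:12]\[C:9](C)(N)[CH:4]=O`, is an open-chain aldehyde. Its central carbon C9 carries four different groups: a methyl group, an amino group, the formyl group with carbon C4, and a propenyl group that begins at C12. C12 is joined by a double bond to C8, and C8 carries a hydrogen and the terminal methyl group. The three carbons C9, C12 and C8 make up an allyl unit, with the formyl group at one end and the double bond at the other. In the product, `C[CH:8]([CH:4]=O)/[CH:12]=[C:9](/C)N`, the formyl group stands on C8. C8-C4 forms and C9-C4 breaks. The double bond changes place along with the group: C8-C12 drops to a single bond and C9-C12 rises to a double bond. The four atoms C4, C9, C12 and C8 form the ring of reacting atoms at the saddle point. The carbon-oxygen double bond of the formyl group, its hydrogen, the amino group and both methyl groups are drawn alike on both sides. What is new at the end is an enamine: the amino group and a methyl group now stand on the doubly bonded C9, while C8 has become a saturated carbon with four different partners, namely a hydrogen, a methyl group, the formyl group and C12. What is gone is the saturated carbon that bore both the nitrogen and the formyl group.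

The reactant of the second reaction, `CC[C@@H]1[C@@H]2[CH2:1][C@@H:3]2[O:2]1`, is a saturated bicyclic ether. A four-membered ring holds the oxygen O2, the carbon C3, a further ring carbon, and the carbon that bears the ethyl group. A three-membered ring is fused to it: it consists of C3, the methylene carbon C1 and the same further ring carbon, which both rings share along with C3. C3 is bonded to O2, to C1, to the shared ring carbon and to the hydrogen H3. In the product, `CC[C@@H]1[C@H]([CH3:1])[C-:3]=[O+:2]1`, the four-membered ring is still there and the three-membered ring is gone. C3-C1 breaks, C3-H3 breaks, and C1-H3 forms. H3 ends on C1, which turns from a ring methylene into a methyl group on the shared carbon. C3 keeps two partners, O2 and that carbon, and is drawn with a negative formal charge; O2 is drawn with a positive one, and O2-C3 rises to a double bond. Three of the four named atoms form a ring at the saddle point, and O2 stands outside it.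

Read side by side, both reactions move a group from one carbon to another inside a single molecule, and both leave the count of atoms untouched. In each, the carbon that gives up the migrating group bears a heteroatom, nitrogen in the first reaction and oxygen in the second, and in each that carbon ends in a double bond. The migrating atom is a formyl carbon in the first reaction and a hydrogen in the second. The first migration spans three carbons, the second runs between two neighbours. The first reactant is an open chain with two double bonds and its product keeps two; the second reactant is bicyclic with single bonds throughout, and its product has one ring and one double bond. The first product is drawn free of formal charges, the second with a pair of them. Set side by side by their named atoms, in the second reaction a hydrogen is among the atoms whose bonds form or break, in the first reaction none is; both start from one molecule and end as one.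

The level is ωB97M-V/def2-TZVP on geometries from B3LYP-D3(BJ)/def2-SVP in the gas phase throughout; each barrier is counted from the minimum at the reactant end of the path. A frequency calculation at B3LYP-D3(BJ)/def2-SVP gives the zero-point and thermal terms; the temperature is 298.15 K. For the first reaction, in kcal/mol: 51.1 in electronic energy, 49.4 with zero-point energy, 49.2 as an enthalpy, 49.8 as a free energy (harmonic, 1 atm), 49.5 as a free energy (low modes after Grimme, 1 M). The second reaction's barrier in kcal/mol: electronic energy 55.0; with zero-point energy 51.4; enthalpy 51.5; free energy (harmonic, 1 atm) 51.3; free energy (low modes after Grimme, 1 M) 51.3. A move of the standard state from 1 atm to 1 M changes neither free-energy barrier: one species goes in and one saddle point comes out in each reaction. Apart from the standard state, the last step moves the first reaction's barrier by about -0.4 and the second's by about 0.0 kcal/mol: the low modes' treatment after Grimme. For the formyl shift and the ring-opening hydrogen shift, in electronic energy the second reaction's barrier is the higher by 3.9 kcal/mol, in free energy (low modes after Grimme, 1 M) by 1.8 kcal/mol: the gap has shrunk by 2.1 kcal/mol. With C4 passing from carbon to carbon, the first reaction's zero-point step, -1.7 kcal/mol, lies between the first and the last tenth of the 2,894 reactions from one molecule with no hydrogen among the atoms whose bonds form or break, whose changing bonds close a ring of four: median -1.9, first and last tenth -3.3 and -0.8 kcal/mol. Where H3 passes from C3 to C1, -3.6 kcal/mol is the second reaction's zero-point step; the 830 reactions from one molecule, where a hydrogen goes from carbon to carbon, have a median of -3.7, with the first tenth at -5.2 and the last at -2.7 kcal/mol: it lies between the two tenths. In the pair of migrations, zero-point energy shifts the second reaction's barrier by -3.6 and the first reaction's by -1.7 kcal/mol; 1.9 kcal/mol lies between the two steps, and the lower one is the second reaction's. Each drawing allows a count of its bonds to hydrogen, and the first reaction has eleven modes above 2,500 cm-1 in the reactant and eleven at the saddle point; the second has ten and nine; in both the first count equals the number of bonds to hydrogen atoms. C3-H3 is the bond to hydrogen that breaks in the second reaction; of the two zero-point steps the modes above 2,500 cm-1 give +0.1 in the first reaction and -4.5 kcal/mol in the second, 4.6 kcal/mol apart, the lower in the second reaction; all other modes together give -1.8 in the first and +0.9 kcal/mol in the second. Hydrogen migrates in one member of the pair, and the zero-point step is the lower where a hydrogen is among the atoms whose bonds form or break, as in 79 of 100 pairs of this kind. The modes above 2,500 cm-1 are the stretches of the bonds to hydrogen; in the second reaction the hydrogen whose bond breaks has no such stretch at the saddle point, and that stretch's zero-point energy comes off the barrier.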